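One bond has to be made in `CC(=O)c1ccc([C:4]#[N+:5][N-:8]/[CH:7]=[CH:2]/C)cc1>>CC(=O)c1ccc([C:4]2=[N:5][N:8]=[CH:7][C@H:2]2C)cc1`: C4-C2. As drawn, C7-C2 drops to a single bond, N8-C7 rises to a double bond, and C4-N5 drops to a double bond. C4 carries the aryl ring with its acetyl group, and C2 carries the methyl group. C2 is bonded to C4 in the product, so a five-membered ring closes, with C4, N5, N8, C7 and C2 as its members. The formal charges on N5 and N8 of the reactant are absent from the product as drawn. As drawn, from left to right, this step is a 1,5-electrocyclisation of an N-vinyl nitrile imine.

What does closing this ring cost, and how much energy does the step release? How far do these two numbers differ from level to level? The saddle point and the minima on both sides were optimised at B3LYP-D3(BJ)/def2-SVP, and every other level here is a single point on those geometries. Unless the sentence names something else, read every energy as electronic energy at B3LYP-D3(BJ)/def2-SVP in the gas phase and every barrier as measured from the reactant at its lowest located minimum.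

At the geometry's own level the calculation gives a barrier of 18.2 kcal/mol at B3LYP-D3(BJ)/def2-SVP in the gas phase, in electronic energy, above the reactant at its lowest located minimum. For the whole step, the same structures yield a reaction energy of -35.7 kcal/mol at B3LYP-D3(BJ)/def2-SVP in the gas phase, in electronic energy, between the reactant and the product, each at its lowest located minimum.

The next level, B3LYP/def2-SVP, shares its basis set with the level of the geometries. Its result for the saddle point is a barrier of 20.7 kcal/mol at B3LYP/def2-SVP//B3LYP-D3(BJ)/def2-SVP in the gas phase, in electronic energy, above the reactant at its lowest located minimum. The step itself then has a reaction energy of -32.0 kcal/mol at B3LYP/def2-SVP//B3LYP-D3(BJ)/def2-SVP in the gas phase, in electronic energy, between the reactant and the product, each at its lowest located minimum. Set against B3LYP-D3(BJ)/def2-SVP, B3LYP/def2-SVP//B3LYP-D3(BJ)/def2-SVP raises the barrier, counted from the reactant at its lowest located minimum, by 2.5 kcal/mol; both barriers are in electronic energy in the gas phase.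

The basis set is the next thing to vary, first with B3LYP-D3(BJ)/6-31G(d). This single point yields a barrier of 15.2 kcal/mol at B3LYP-D3(BJ)/6-31G(d)//B3LYP-D3(BJ)/def2-SVP in the gas phase, in electronic energy, above the reactant at its lowest located minimum. For the step it yields a reaction energy of -40.6 kcal/mol at B3LYP-D3(BJ)/6-31G(d)//B3LYP-D3(BJ)/def2-SVP in the gas phase, in electronic energy, between the reactant and the product, each at its lowest located minimum. Set against B3LYP-D3(BJ)/def2-SVP, B3LYP-D3(BJ)/6-31G(d)//B3LYP-D3(BJ)/def2-SVP lowers the barrier, counted from the reactant at its lowest located minimum, by 3.0 kcal/mol; both barriers are in electronic energy in the gas phase.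

Another basis set comes with B3LYP-D3(BJ)/def2-TZVP. Here the saddle point stands at a barrier of 16.9 kcal/mol at B3LYP-D3(BJ)/def2-TZVP//B3LYP-D3(BJ)/def2-SVP in the gas phase, in electronic energy, above the reactant at its lowest located minimum. The product side comes with a reaction energy of -36.3 kcal/mol at B3LYP-D3(BJ)/def2-TZVP//B3LYP-D3(BJ)/def2-SVP in the gas phase, in electronic energy, between the reactant and the product, each at its lowest located minimum. Set against B3LYP-D3(BJ)/def2-SVP, B3LYP-D3(BJ)/def2-TZVP//B3LYP-D3(BJ)/def2-SVP lowers the barrier, counted from the reactant at its lowest located minimum, by 1.3 kcal/mol; both barriers are in electronic energy in the gas phase.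

A different functional closes the series, and the saddle point now has a barrier of 16.6 kcal/mol at PBE0-D3(BJ)/def2-TZVP//B3LYP-D3(BJ)/def2-SVP in the gas phase, in electronic energy, above the reactant at its lowest located minimum. The step as a whole has a reaction energy of -41.6 kcal/mol at PBE0-D3(BJ)/def2-TZVP//B3LYP-D3(BJ)/def2-SVP in the gas phase, in electronic energy, between the reactant and the product, each at its lowest located minimum. Set against B3LYP-D3(BJ)/def2-SVP, PBE0-D3(BJ)/def2-TZVP//B3LYP-D3(BJ)/def2-SVP lowers the barrier, counted from the reactant at its lowest located minimum, by 1.6 kcal/mol; both barriers are in electronic energy in the gas phase. Outside that comparison, ωB97M-V/def2-TZVP, which benchmarks usually find more accurate, gives this step a reaction energy of -49.4 kcal/mol on the same geometries. ωB97M-V/def2-TZVP also gives this step a barrier of 13.3 kcal/mol, though there it is not clearly the better level.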